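Let us put the step on the board: `c1(c2[n:9]nn(c(=O)n2cn1)[C@H](c1ccc(cc1)Br)C)C(=O)N.C[CH2:7][Br:3]>>[n+:9]1([CH2:7]C)c2n(c(n([C@@H](C)c3ccc(Br)cc3)n1)=O)cnc2C(=O)N.[Br-:3]`

Start with the substrate, which is two fused rings, one of six atoms and one of five. N9 lies in the six-membered ring, with a ring nitrogen on one side and a ring-fusion carbon on the other, and the neighbouring carbon of the five-membered ring carries the carboxamide group. In the bromoethane, C7 carries a methyl group and Br3. In the product, N9 bears the ethyl group and a formal positive charge, and Br3 stands alone as bromide. Between the two sides, N9-C7 forms and C7-Br3 breaks. What happens here is an SN2 attack on an alkyl halide by the ring nitrogen of a pyridine-type ring.

How high is the saddle point between these two sides? Which kind of energy do we quote, and from which zero do we count? How far does the number move when we change either choice?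

We fix a convention for the board: numbers mean gas-phase electronic energy, counted from the isolated molecules, if nothing else is said. The source of the coordinates and energies is OrbMol v2, which is a neural network potential. On that convention, this step has a barrier that comes to 42.2 kcal/mol in electronic energy above the separated molecules. One initial conformer underlies the barrier.

Now we leave bare electronic energy for free energy. Treating low modes after Grimme gives each vibration an entropy between that of a harmonic oscillator and that of a free rotor, closer to the rotor the softer the vibration, while zero-point energy and enthalpy stay harmonic. On the scale of free energy (298 K and 1 atm, low modes after Grimme), the barrier from the separated molecules is 13.1 kcal/mol above its value in electronic energy. The free-energy figure for the step is a barrier that comes to 55.3 kcal/mol in free energy above the separated molecules.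

From where do we count? Two partners offer a second zero beside the isolated molecules. Electronic energy again: here this step has a barrier that comes to 46.9 kcal/mol in electronic energy above the two partners' complex. From the complex of the two partners the electronic barrier is 4.7 kcal/mol higher than from the separate molecules. The free-energy counterpart is a barrier that comes to 47.4 kcal/mol in free energy above the two partners' complex. The potential was trained to match ωB97M-V in def2-TZVPD.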